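`COC(=O)[N:4]=[N+:9]=[N-:1].COC[C:6](C)=[CH2:5]`

I have to make N4-C5 and N1-C6, and I start from `COC(=O)[N:4]=[N+:9]=[N-:1].COC[C:6](C)=[CH2:5]>>COC[C@:6]1(C)[N:1]=[N:9][N:4](C(=O)OC)[CH2:5]1`. Nothing has to break outright. C5-C6 drops to a single bond. N4-N9 drops to a single bond. Every atom of both reactants ends up in the one product.

As drawn, from left to right, this step is a 1,3-dipolar cycloaddition of an azide to an alkene.

Now I place the atoms. N4 is the azide nitrogen that carries the ester group. N9 is the central nitrogen, with the formal plus charge. N1 is the terminal nitrogen, with the formal minus charge. On the alkene, C5 is the methylene end. It has two hydrogens on both sides of the arrow. C6 carries a methyl group and a methoxymethyl group, and it keeps both. The ester group stays on N4 as well. So the ester-bearing nitrogen goes to the methylene end, and the terminal nitrogen goes to the carbon with the two substituents. The drawn product has a ring of five atoms. I trace it: N1, N9, N4, C5, C6, and back to N1. The product is drawn with one configuration at C6.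

That settles the connections. The energies are still open, so I fix my conventions. Unless something else is named, an energy here is an electronic energy at B3LYP-D3(BJ)/def2-SVP in the gas phase and a barrier is counted from the complex of the two partners. Bond orders are Wiberg bond orders in the IAO basis and charges are IAO charges.

The atoms to watch are N4 and C5 on one side, N1 and C6 on the other. 23% of the way along the stretch of the path in which the bonds change, the electronic energy at B3LYP-D3(BJ)/def2-SVP in the gas phase lies 17.5 kcal/mol above the complex of the two partners; N4-C5 measures 2.35 Å (bond order 0.13), N1-C6 measures 2.44 Å (0.13).

How high is the top of the path? The calculation gives a barrier that comes to 20.0 kcal/mol in electronic energy above the complex of the two partners at B3LYP-D3(BJ)/def2-SVP in the gas phase. Right beside it stands a barrier that comes to 24.8 kcal/mol in electronic energy above the complex of the two partners at ωB97M-V/def2-TZVP//B3LYP-D3(BJ)/def2-SVP in the gas phase.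

Where does the transition state lie? 44% of the stretch of the path in which the bonds change lies before the transition state.

Is it early or late? Early or late is judged here by the bond orders: on average the two forming bonds have come 32% of their way at the transition state (early under 40%, late over 60%), which makes it early; the place on the way, in per cent of the stretch, is a second measure.

I note the shape of the profile too: the path runs in one stage.

I keep my eyes on N4-C5 and N1-C6, now beyond the transition state. 75% of the way along the stretch of the path in which the bonds change, the electronic energy at B3LYP-D3(BJ)/def2-SVP in the gas phase lies 10.4 kcal/mol above the complex of the two partners; N4-C5 measures 1.87 Å (bond order 0.67), N1-C6 measures 1.81 Å (0.71).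

From the point at 75% of that stretch the energy has 34.5 kcal/mol yet to fall to the minimum at the product end of the path. The step as a whole has a -24.1 kcal/mol reaction energy in electronic energy between the minima at the two ends of the path at B3LYP-D3(BJ)/def2-SVP in the gas phase.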